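The question asks which bonds change in the step `C[CH:2]=[C:4]=O.CC[CH:5]=[O:6]>>CC[C@H:5]1[C@H:2](C)[C:4](=O)[O:6]1` and how high its barrier stands from one calculation to the next.

C2-C5 forms and C4-O6 forms; these are the two bonds to be made. Nothing is broken outright: C2-C4 drops to a single bond, and C5-O6 drops to a single bond.

Now the partners. In `C[CH:2]=[C:4]=O`, methylketene, C4 is the central carbon of the cumulated chain, with a double bond to C2 and a double bond to its own oxygen. C2 carries a methyl group and one hydrogen. In `CC[CH:5]=[O:6]`, propanal, C5 is the aldehyde carbon, with an ethyl group, one hydrogen and a double bond to O6. Each partner thus brings one double bond to the step. Read off the labels, the pairing is C2 with C5 and C4 with O6: carbon joins carbon, and the aldehyde oxygen joins the central carbon of the ketene. The oxygen already on C4 keeps its double bond as drawn.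

Going round the ring of `CC[C@@H:5]1[O:6][C:4](=O)[C@H:2]1C`, C2 is bonded to C4, C4 to O6, O6 to C5 and C5 back to C2, four atoms in all, so the product is a four-membered lactone with its carbonyl group at C4. C2 and C5 each end with four different substituents, so both are stereocentres. Neither side of the arrow bears a formal charge. All four bond changes belong to the same step, which passes through one saddle point. What remains is the height of that saddle point.

Each number in a solvent rests on single points at the gas-phase geometries, in electronic energy at B3LYP-D3(BJ)/def2-SVP, and is set against the gas phase; the barrier is counted from the complex of the two partners; up to 0.5 kcal/mol counts as about the same. The calculation gives a barrier of 23.8 kcal/mol in the gas phase. For acetonitrile, the conductor-like model lowers the barrier by 2.1 kcal/mol; SMD lowers it by 2.5 kcal/mol. For toluene, the conductor-like model lowers the barrier by 1.1 kcal/mol; SMD lowers it by 1.4 kcal/mol. Acetonitrile leaves the barrier 1.0 kcal/mol below where toluene leaves it, both in the conductor-like model. C2 carries the methyl group on both sides of the arrow, and C5 carries the ethyl group. The charges are IAO charges. The labelled atoms are C2 and C4 of the ketene and C5 and O6 of the aldehyde, and at them C2-C5 forms, C4-O6 forms, C2-C4 drops to a single bond and C5-O6 drops to a single bond. The labelled atoms bear 0.11 e less charge, whatever its sign, at the transition state than at the reactant end of the path. Take 100 steps computed alike whose labelled atoms bear over 0.10 e less charge, signs aside, at the transition state: acetonitrile in the conductor-like model lowers the barrier in 31 of them, leaves it about the same in 36 and raises it in 33; this step is among the 31 with the lower barrier; in SMD acetonitrile lowers this step's barrier.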